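The reactant `CC(C)[C:2]1=[C:4](C(F)(F)F)[CH2:7][S:1](=O)(=O)[CH2:3]1` is a five-membered ring of S1 and four carbon atoms, and S1 also bears two oxygen atoms. C2 carries the isopropyl group and C4 the trifluoromethyl group, and these two substituted carbons share the one carbon-carbon double bond of the ring. Each of them has a methylene neighbour in the ring: C3 is joined to C2, C7 is joined to C4, and both methylene carbons are bonded to S1. The two substituents differ, so the two halves of the ring differ as well, and the C7-S1 and C3-S1 bonds are distinct bonds in the drawn structure.

The step as drawn is `CC(C)[C:2]1=[C:4](C(F)(F)F)[CH2:7][S:1](=O)(=O)[CH2:3]1>>CC(C)[C:2]([C:4](C(F)(F)F)=[CH2:7])=[CH2:3].O=[S:1]=O`. Reading across the arrow, one molecule becomes two: the sulfur atom departs with both of its oxygen atoms as sulfur dioxide, `O=[S:1]=O`, and the four carbons of the ring remain as the open chain of the diene `[CH2:3]=[C:2]([C:4](=[CH2:7])C(F)(F)F)C(C)C`. S1 has four neighbours in the ring compound, two oxygen and two carbon atoms, and keeps the two oxygen atoms. The C7-S1 bond breaks and the C3-S1 bond breaks, so two bonds to sulfur are lost in this step. Along the chain, C7-C4 rises to a double bond, C2-C3 rises to a double bond, and C4-C2 drops to a single bond. The carbon skeleton itself stays connected in the sequence C3, C2, C4, C7 on both sides of the arrow. C3 and C7 are the methylene ends of the diene, and the isopropyl group on C2 and the trifluoromethyl group on C4 stand on its two inner carbons.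

Energies are electronic, at B3LYP-D3(BJ)/def2-SVP; the barrier is counted from the minimum at the reactant end of the path; each number in a solvent rests on single points at the gas-phase geometries and is set against the gas phase; 0.5 kcal/mol or less counts as about the same. The calculation finds a barrier of 20.7 kcal/mol in the gas phase. In the conductor-like model acetonitrile raises the barrier by 1.8 kcal/mol and toluene raises it by 1.1 kcal/mol. In SMD acetonitrile raises the barrier by 2.1 kcal/mol and toluene raises it by 1.3 kcal/mol. The conductor-like model and SMD lie within 0.5 kcal/mol of each other in the barrier, for each solvent. By charge is meant the IAO charge. The labelled atoms are S1, C2, C3, C4 and C7, the ring atoms as drawn in the reactant: at them the C7-S1 and C3-S1 bonds break, C7-C4 and C2-C3 each rise to a double bond, and C4-C2 drops to a single bond. At the transition state the labelled atoms bear 0.68 e less charge, signs aside, than at the reactant end of the path. Of every 100 steps computed alike whose labelled atoms bear over 0.10 e less charge, signs aside, at the transition state, acetonitrile in the conductor-like model lowers the barrier in 31, leaves it about the same in 36 and raises it in 33: this step is one of the 33 with the higher barrier; in SMD acetonitrile raises this step's barrier. With the geometries unchanged, a better level, ωB97M-V/def2-TZVP, gives this step a gas-phase barrier of 35.4 kcal/mol.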